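Seeing `C=C/[CH:3]=[N+:1](\C)[CH2-:8].C[C:9]#[C:2]CO>>C=C[C@@H:3]1[N:1](C)[CH2:8][C:9](C)=[C:2]1CO`, the forecaster thought of C8 as the seat of the negative charge and of the triple bond as electronically poor. As drawn, from left to right, this step is a 1,3-dipolar cycloaddition of an azomethine ylide to an alkyne. Partner A is `C=C/[CH:3]=[N+:1](/[CH2-:8])C`, which bears N1, C3 and C8, and partner B is `C[C:9]#[C:2]CO`, which bears C2 and C9. In the drawn structures C3 carries the vinyl group, N1 carries a methyl group, and C8 is a methylene end with no substituent beyond N1. On the other side C9 carries a methyl group and C2 carries the hydroxymethyl group. Two bonds form, C3-C2 and C8-C9, and a five-membered ring closes in `C=C[C@H:3]1[C:2](CO)=[C:9](C)[CH2:8][N:1]1C`. That ring holds N1, C3, C2, C9 and C8, with a double bond between C2 and C9.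

The forecaster pictured partner A as high-lying and electron-rich, and it judged partner B a poor electronic match. The vinyl group on C3 was thought to make partner A a little less reactive. The methyl and hydroxymethyl groups on partner B were thought to be mildly donating. The forecaster argued that the entropy cost of bringing two molecules together should raise the free-energy barrier further. The forecaster judged C8, the unsubstituted end, to be the most carbanion-like terminus. C8-C9 should therefore be the shorter of the two new bonds. The vinyl group would delocalize the charge on C3, so C3-C2 should be the longer one. A strongly exothermic step was expected, so the transition state should come early. Both forming bonds should still be long at that point.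

How high is the climb from the separated molecules? For the energies that come next, the level is ωB97M-V/def2-TZVP//B3LYP-D3(BJ)/def2-SVP in the gas phase, the energies are given in free energy (harmonic, 1 atm) and a barrier is counted from the separated molecules, unless something else is named. In the calculation, level after level on the same structures (the saddle point and the minima on both sides, from B3LYP-D3(BJ)/def2-SVP), the barrier in free energy (harmonic, 1 atm) above the separated molecules in the gas phase reads 14.0 kcal/mol at B3LYP-D3(BJ)/def2-SVP, 21.4 kcal/mol at B3LYP/6-31G(d), 12.6 kcal/mol at B3LYP-D3(BJ)/6-31G(d), 15.3 kcal/mol at ωB97X-D/def2-SVP and 16.0 kcal/mol at ωB97M-V/def2-TZVP. The blind forecast of 22.0 kcal/mol for the barrier in free energy (harmonic, 1 atm) above the separated molecules at ωB97M-V/def2-TZVP//B3LYP-D3(BJ)/def2-SVP in the gas phase turned out 6.0 kcal/mol too high. Across the whole step the calculation finds a reaction energy that comes to -63.8 kcal/mol in free energy (harmonic, 1 atm) between the separate, relaxed molecules of the two sides at ωB97M-V/def2-TZVP//B3LYP-D3(BJ)/def2-SVP in the gas phase.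

Where do the frontier orbitals of the two molecules lie? Partner A has the HOMO of partner A at -4.2 eV at B3LYP-D3(BJ)/def2-SVP and the LUMO of partner A at -0.9 eV at B3LYP-D3(BJ)/def2-SVP. Partner B has the HOMO of partner B at -7.0 eV at B3LYP-D3(BJ)/def2-SVP and the LUMO of partner B at 0.7 eV at B3LYP-D3(BJ)/def2-SVP. The gap from the HOMO of partner B to the LUMO of partner A at B3LYP-D3(BJ)/def2-SVP, 6.1 eV, is larger than the gap from the HOMO of partner A to the LUMO of partner B at B3LYP-D3(BJ)/def2-SVP, 4.8 eV.

How long are the two new bonds at the saddle point? The optimised structure has a C3-C2 distance of 2.58 Å at the transition state. The forecast of 2.45 Å for C3-C2 turned out 0.13 Å too short, which counts as a hit. The other forming bond comes out with a C8-C9 distance of 2.35 Å. The forecast of 2.15 Å for C8-C9 turned out 0.20 Å too short. The closed ring has a C3-C2 distance of 1.52 Å at the product end of the path and a C8-C9 distance of 1.51 Å.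

What does it cost each molecule to take up the geometry of the saddle point? The electronic distortion energy of partner B at B3LYP-D3(BJ)/def2-SVP in the gas phase, 8.1 kcal/mol, is larger than that of partner A, 5.4 kcal/mol. Opposite these costs stands an electronic interaction energy of -14.6 kcal/mol between the two distorted partners at the transition state at B3LYP-D3(BJ)/def2-SVP in the gas phase.

How is the charge shared out at that point, and how far have the bonds come? By bond order is meant the Wiberg bond order in the IAO basis, by charge the IAO charge, at B3LYP-D3(BJ)/def2-SVP. Partner A has given up 0.12 e of charge at the transition state, and partner B has taken up 0.12 e of charge at the transition state. The saddle point carries C3-C2 with a bond order of 0.17 at the transition state and C8-C9 with a bond order of 0.25. Inside the two partners the same structure has C3-N1 with a bond order of 1.28, C2-C9 with a bond order of 2.53 and N1-C8 with a bond order of 1.32. Along the path the bonds change in one stage. C3-C2 has made 17% of its change in bond order at the transition state, and C8-C9 has made 24% of its change in bond order. On average the two forming bonds stand at 20% of their change in bond order, with a synchronicity of 0.83 at the transition state. The blind forecast that the transition state would be early holds: the transition state is early.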